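`C[S@:7](=O)[O:5][CH2:6][C:4](c1cccc([N+](=O)[O-])c1)=[CH2:2]`

The sulfur atom S7 carries a methyl group and a doubly bonded oxygen, and its third link runs through O5 to the methylene carbon C6. C6 is attached to C4, which bears a nitrophenyl ring and a double bond to the alkene methylene C2. As drawn, the reaction is `C[S@:7](=O)[O:5][CH2:6][C:4](c1cccc([N+](=O)[O-])c1)=[CH2:2]>>C[S@@:7](=O)([CH2:2][C:4](c1cccc([N+](=O)[O-])c1)=[CH2:6])=[O:5]`. As drawn, from left to right, this step is a [2,3] rearrangement of an allyl sulfinate to an allyl sulfone. C2-S7 forms and C6-O5 breaks in the same step. C2-C4 drops to a single bond, C4-C6 rises to a double bond and O5-S7 gains double-bond character. On the product side S7 bears two doubly bonded oxygens, the methyl group and C2. At the transition state the reacting atoms form a ring of five atoms.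

The forecaster reasoned that trading a carbon-oxygen bond for a carbon-sulfur bond and a very strong sulfur-oxygen double bond should release a great deal of energy. The forecaster assumed that the allylic carbon framework should stay essentially unchanged. It expected the cyclic transition state to be geometrically well suited. The forecaster thought that the sulfur lone pair should reach the alkene end easily. The aryl group should stabilise the transition state slightly. The forecaster judged that the effects of the remote nitro group should largely cancel. The forecaster concluded that the barrier should be moderate.

Unless something else is named, an energy here is an electronic energy at ωB97M-V/def2-TZVP on geometries from B3LYP-D3(BJ)/def2-SVP in the gas phase, and a barrier is counted from the reactant at its lowest located minimum. The calculation gives a barrier of 36.9 kcal/mol in electronic energy above the reactant at its lowest located minimum at ωB97M-V/def2-TZVP//B3LYP-D3(BJ)/def2-SVP in the gas phase. The blind forecast of 27.0 kcal/mol for the barrier in electronic energy above the reactant at its lowest located minimum at ωB97M-V/def2-TZVP//B3LYP-D3(BJ)/def2-SVP in the gas phase came out 9.9 kcal/mol too low. A second starting point lies at the end of the path itself, and counting from there yields a barrier of 35.6 kcal/mol in electronic energy above the minimum at the reactant end of the path at ωB97M-V/def2-TZVP//B3LYP-D3(BJ)/def2-SVP in the gas phase.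

Turning to the level of theory, on the geometries optimised at B3LYP-D3(BJ)/def2-SVP, the saddle point's and those of the minima on both sides, the barrier in electronic energy above the reactant at its lowest located minimum in the gas phase comes to 36.5 kcal/mol at B3LYP-D3(BJ)/def2-SVP, 34.1 kcal/mol at B3LYP-D3(BJ)/6-31G(d), 42.5 kcal/mol at ωB97X-D/def2-SVP and 36.9 kcal/mol at ωB97M-V/def2-TZVP. With the functional kept, going from B3LYP-D3(BJ)/def2-SVP to B3LYP-D3(BJ)/6-31G(d)//B3LYP-D3(BJ)/def2-SVP, in electronic energy in the gas phase, lowers the barrier, counted from the reactant at its lowest located minimum, by 2.4 kcal/mol. With the basis set kept, going from B3LYP-D3(BJ)/def2-SVP to ωB97X-D/def2-SVP//B3LYP-D3(BJ)/def2-SVP, in electronic energy in the gas phase, raises the barrier, counted from the reactant at its lowest located minimum, by 6.0 kcal/mol.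

Solvent comes last. For acetonitrile, going from the gas phase to a conductor-like polarizable continuum model of acetonitrile at B3LYP-D3(BJ)/def2-SVP, in electronic energy, lowers the barrier, counted from the reactant at its lowest located minimum, by 3.7 kcal/mol, and going from the gas phase to the SMD (solvation model based on density) continuum model of acetonitrile at B3LYP-D3(BJ)/def2-SVP, in electronic energy, lowers the barrier, counted from the reactant at its lowest located minimum, by 3.3 kcal/mol. For toluene, going from the gas phase to a conductor-like polarizable continuum model of toluene at B3LYP-D3(BJ)/def2-SVP, in electronic energy, lowers the barrier, counted from the reactant at its lowest located minimum, by 2.0 kcal/mol, and going from the gas phase to the SMD (solvation model based on density) continuum model of toluene at B3LYP-D3(BJ)/def2-SVP, in electronic energy, lowers the barrier, counted from the reactant at its lowest located minimum, by 1.4 kcal/mol.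

The step leads to the sulfone `C=C(CS(C)(=O)=O)c1cccc([N+](=O)[O-])c1`. The path ends with a reaction energy of -10.3 kcal/mol in electronic energy between the minima at the two ends of the path at ωB97M-V/def2-TZVP//B3LYP-D3(BJ)/def2-SVP in the gas phase. The same path also carries a reaction energy of 5.2 kcal/mol in electronic energy between the minima at the two ends of the path at B3LYP-D3(BJ)/def2-SVP in the gas phase. The step shows a reaction energy of -9.0 kcal/mol in electronic energy between the separate, relaxed molecules of the two sides at ωB97M-V/def2-TZVP//B3LYP-D3(BJ)/def2-SVP in the gas phase. The blind forecast of -22.0 kcal/mol for the reaction energy in electronic energy between the separate, relaxed molecules of the two sides at ωB97M-V/def2-TZVP//B3LYP-D3(BJ)/def2-SVP in the gas phase came out 13.0 kcal/mol too low.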